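A: Begin at the reactant end, with every bond as drawn in `CC(C)(C)[C:6]([S:9][CH2:5][CH:3]=[CH2:8])=[CH2:7]`. S9 is joined to C6 and to C5. C6 carries the tert-butyl group and a double bond to the methylene carbon C7. On the other side of S9 stands the allyl group, C5 to C3 to C8, with the double bond between C3 and C8.

B: And the product end?

A: `CC(C)(C)[C:6](=[S:9])[CH2:7][CH2:8][CH:3]=[CH2:5]`. The whole change is `CC(C)(C)[C:6]([S:9][CH2:5][CH:3]=[CH2:8])=[CH2:7]>>CC(C)(C)[C:6](=[S:9])[CH2:7][CH2:8][CH:3]=[CH2:5]`. C7-C8 forms and S9-C5 breaks. C6-S9 rises to a double bond and C7-C6 drops to a single bond. In the allyl part C5-C3 rises to a double bond and C3-C8 drops to a single bond.

B: Six bonds, then, and six atoms that carry them. What shape do they take at the transition state?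

A: The reacting atoms form a ring of six atoms there, a chair.

B: Here is what I want to know. Where on the path does the transition state lie? Do the bonds change in one go or in separate phases? How high is the barrier?

A: Two conventions are needed for that. For the energies, the level is B3LYP-D3(BJ)/def2-SVP in the gas phase and the energies are given in electronic energy, unless something else is named; a barrier is counted from the minimum at the reactant end of the path. For the bonding, bond orders are Wiberg bond orders in the IAO basis and charges are IAO charges.

B: Then walk along the path. Take a point in the opening part of the stretch and look at the two ends, C7 and C8, and at the link from S9 to C5.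

A: In the calculation, 26% into the stretch of the path in which the bonds change, the electronic energy at B3LYP-D3(BJ)/def2-SVP in the gas phase stands at 13.5 kcal/mol above the minimum at the reactant end of the path; C7-C8 is 2.41 Å long (bond order 0.16), S9-C5 is 2.15 Å long (0.72).

B: Where does the top come?

A: On this path the transition state comes at 48% of the stretch of the path in which the bonds change. Furthermore, judged by how far the bond changes have come, the transition state is central.

B: How do the two sigma bonds stand at the top?

A: At the saddle point itself, 48% into the stretch of the path in which the bonds change, the electronic energy at B3LYP-D3(BJ)/def2-SVP in the gas phase stands at 18.3 kcal/mol above the minimum at the reactant end of the path; C7-C8 is 2.15 Å long (bond order 0.42), S9-C5 is 2.37 Å long (0.44).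

B: When does each of them reach the midpoint of its own change?

A: The computed bond orders say that S9-C5 reaches half of its change at 46% of the stretch of the path in which the bonds change, and that C7-C8 reaches half of its change at 52% of that stretch.

B: That leaves the question of phases.

A: Along the path the bonds change in one stage.

B: Now the height.

A: The path's own top corresponds to a barrier in electronic energy above the minimum at the reactant end of the path at B3LYP-D3(BJ)/def2-SVP in the gas phase that comes to 18.3 kcal/mol. A single-point energy on the same geometries yields a barrier in electronic energy above the minimum at the reactant end of the path at ωB97M-V/def2-TZVP//B3LYP-D3(BJ)/def2-SVP in the gas phase that comes to 25.4 kcal/mol.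

B: Finish at the product end. What do C7-C8 and S9-C5 look like where the changes stop, and where is the energy?

A: At the end of the stretch, 100% into the stretch of the path in which the bonds change, the electronic energy at B3LYP-D3(BJ)/def2-SVP in the gas phase stands at 0.3 kcal/mol above the minimum at the reactant end of the path; C7-C8 is 1.59 Å long (bond order 0.93), S9-C5 is 2.86 Å long (0.06).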